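A: All the forecaster could see was the drawn step, the bonds that change, the level and the medium, and what was asked. No number of the calculation reached it. The step is `CCOC[CH:6]=[O+:5][BH-:7](C)C>>CCOC[CH2:6][O:5][B:7](C)C`. As drawn, from left to right, this step is a hydride shift from boron to carbon in the Lewis adduct of a borane and a carbonyl compound.

B: What can anyone read off those structures?

A: On the left, O5 is doubly bound to C6 and singly bound to B7. Oxygen carries a formal plus and boron a formal minus. B7 also holds two methyl groups and H7, and C6 is attached to the ethoxymethyl group. On the right, both formal charges are gone, and O5 is singly bound to C6 and to B7. H7-C6 forms and B7-H7 breaks, and C6-O5 drops to a single bond.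

B: How did the forecaster get from there to a barrier?

A: The forecaster reasoned that binding to boron should leave C6 strongly electrophilic. It judged that the ethoxymethyl group should sharpen that electrophilicity. It argued that the two methyl groups on boron should make H7 more hydridic and lower the barrier. The forecaster expected the cyclic path of the migration to keep the barrier from being negligible. It guessed a single figure for the barrier from these thoughts.

B: And the transition state itself?

A: The forecaster reasoned that a weak boron-hydrogen bond and a carbon-oxygen pi bond would be traded for a strong carbon-hydrogen bond and a full boron-oxygen single bond. It concluded that the step should be strongly exergonic and that its transition state should therefore lie early. The forecaster expected B7-H7 to be stretched only modestly, and it expected H7-C6 to be still long. It guessed a figure for each of these two distances.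

B: Now the calculation. What are the energies?

A: For the energies, energies are given in free energy (low modes after Grimme, 1 M) at B3LYP-D3(BJ)/def2-TZVP//B3LYP-D3(BJ)/def2-SVP in the gas phase, unless something else is named, and a barrier is counted from the minimum at the reactant end of the path. The two ends of the path are separated by a -42.5 kcal/mol reaction energy in free energy (low modes after Grimme, 1 M) between the minima at the two ends of the path at B3LYP-D3(BJ)/def2-TZVP//B3LYP-D3(BJ)/def2-SVP in the gas phase. Between them the calculation gives a 10.5 kcal/mol barrier in free energy (low modes after Grimme, 1 M) above the minimum at the reactant end of the path at B3LYP-D3(BJ)/def2-TZVP//B3LYP-D3(BJ)/def2-SVP in the gas phase. The blind forecast of 10.0 kcal/mol for the barrier in free energy (low modes after Grimme, 1 M) above the minimum at the reactant end of the path at B3LYP-D3(BJ)/def2-TZVP//B3LYP-D3(BJ)/def2-SVP in the gas phase was 0.5 kcal/mol too low, which counts as a hit.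

B: Take the bond that breaks. What happens to its length?

A: The optimised structures have a B7-H7 distance of 1.23 Å at the reactant end of the path and a B7-H7 distance of 1.26 Å at the transition state. The forecast of 1.32 Å for B7-H7 was 0.06 Å too long, which counts as a hit.

B: And the new bond on the far side of H7?

A: In the product it comes out at an H7-C6 distance of 1.10 Å at the product end of the path, and the saddle point has an H7-C6 distance of 1.94 Å at the transition state. The forecast of 1.50 Å for H7-C6 was 0.44 Å too short.

B: How far have the bonds come at that point?

A: Here by bond order is meant the Wiberg bond order in the IAO basis, by charge the IAO charge, at B3LYP-D3(BJ)/def2-SVP. The transition state carries H7-C6 with a bond order of 0.10 at the transition state and B7-H7 with a bond order of 0.80. Around O5 it has C6-O5 with a bond order of 1.53 and B7-O5 with a bond order of 0.40. H7-C6 has covered 10% of the way to its product bond order, and B7-H7 has covered 15% of the way to its product bond order. On average the two forming and breaking bonds stand at 13% of their change in bond order.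

B: What is the shape of the path, and where does the saddle point lie on it?

A: Along the path the bonds change in one stage. The blind forecast that the transition state would be early holds: this is an early transition state.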